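The first reaction is `[H][H].NNN=[C:5]=[O:11]>>NN/N=[CH:5]/[OH:11]`. Ha and Hb are the two atoms of the hydrogen molecule, bonded to each other and to nothing else. C5 is a carbon with two double bonds, one to a nitrogen and one to O11. O11 is a terminal oxygen, bonded to C5 alone. The nitrogen on C5 is the end of a chain of three nitrogens. That chain runs on through a nitrogen with one hydrogen to an amino group with two, and none of its three nitrogens carries a label.

The second reaction is `[C-:12]#[O+:4].C[O:6][C:2](=O)C#N>>C[O:6][C:12](=[O:4])[C:2](=O)C#N`. C12 and O4 are the carbon and the oxygen of carbon monoxide, joined by a triple bond, with a formal negative charge on C12 and a formal positive charge on O4. C2 is the carbon of an ester group: it carries a double-bonded oxygen that has no label, it carries a cyano group, and it is bonded to O6. O6 is the ester oxygen, standing between C2 and a methyl group.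

Now the changes in the drawing with the hydrogen molecule. Here Ha-Hb breaks. C5-Hb forms, and O11-Ha forms, which places the two hydrogen atoms on the two ends of the old carbon-oxygen double bond. C5-O11 drops to a single bond. The double bond from C5 to its nitrogen stands on both sides of the arrow. What is new in the product is a carbon that bears a hydrogen, a hydroxyl group and a double bond to nitrogen, and O11 is the oxygen of that hydroxyl group. The chain of three nitrogens comes through with its bonds unchanged.

The drawing with carbon monoxide has its changes at the ester group. Here C2-O6 breaks. C2-C12 forms and C12-O6 forms, which puts C12 between C2 and O6. C12-O4 drops to a double bond, and the formal charges are gone from the product. C12 now bears O4, O6 and C2, so the ester group stands at C12. C2 keeps its unlabelled oxygen and its cyano group, and it is now a ketone carbon between C12 and the cyano group. The product has two neighbouring carbons that each carry a double-bonded oxygen, with the cyano group at one end of the chain and the methyl group at the other.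

The two lists of changes have the same shape. In each reaction two bonds form, one bond breaks, and one bond between carbon and oxygen ends one order down. In each reaction the partner made of two atoms has both of them named here.

The small partners part ways in what happens to them. In the hydrogen molecule the bond between the two atoms is the one that breaks, and the atoms end apart, on C5 and O11. In carbon monoxide the two atoms stay bonded, and the bond that breaks belongs to the ester. The groups differ too: a chain of nitrogens in one drawing, an ester and a cyano group in the other. Counted in atoms other than hydrogen, the first product holds five: three nitrogens, a carbon and an oxygen. The second product holds eight: four carbons, three oxygens and a nitrogen. No molecule in either drawing contains a ring.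

Read across the two drawings, one or more of the bonds that form or break in the first reaction end at a hydrogen atom, in the second reaction none does; both start from two molecules and end as one; the two are paired because their electronic barriers lie within 5.0 kcal/mol, their heavy atoms within three, they share no molecule and are not of one class.

The hydrogens at the changing bonds are Ha and Hb, and both come from the hydrogen molecule. The other hydrogens in that drawing, on the chain of nitrogens, stay where they are. In the carbon monoxide drawing every changing bond joins carbon to carbon or carbon to oxygen, and the methyl hydrogens stay in place.

The calculation finds, for the first reaction, a transition state in which the reacting atoms form a ring of four atoms. Those atoms are Ha, Hb, C5 and O11. In the transition state of the second reaction, three of the four named atoms form a ring, and a bond that changes lies outside it.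

All barriers here stand at ωB97M-V/def2-TZVP on geometries from B3LYP-D3(BJ)/def2-SVP in the gas phase; each barrier is counted from the separated molecules. A frequency calculation at B3LYP-D3(BJ)/def2-SVP gives the zero-point and thermal terms; the temperature is 298.15 K.

The barrier of the first reaction, kind by kind, in kcal/mol: 64.2 (electronic energy), 65.9 (with zero-point energy), 64.2 (enthalpy), 73.0 (free energy, harmonic, 1 atm), 71.0 (free energy, low modes after Grimme, 1 M).

For the second reaction, in kcal/mol: 59.4 in electronic energy, 59.6 with zero-point energy, 58.8 as an enthalpy, 69.8 as a free energy (harmonic, 1 atm), 68.0 as a free energy (low modes after Grimme, 1 M).

Moving the standard state from 1 atm to 1 M lowers both free-energy barriers by 1.9 kcal/mol at 298.15 K (RT ln 24.46): in each reaction two molecules become one saddle point. The low modes' treatment after Grimme moves the first reaction's barrier by -0.1 and the second's by +0.1 kcal/mol in the last step, apart from the standard state.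

In electronic energy the first reaction's barrier is the higher by 4.8 kcal/mol, in free energy (low modes after Grimme, 1 M) by 3.0 kcal/mol: the gap has shrunk by 1.8 kcal/mol. Zero-point energy changes the first reaction's barrier less the second's by +1.5, the step to enthalpy by -0.9, the step to free energy by -2.2 and the last step by -0.2 kcal/mol; a plus raises the first reaction's barrier against the second's. No other step moves the gap as far as the step to free energy does; among pairs of this kind (a hydrogen at the changing bonds in one reaction alone; both from two molecules to one) chosen as this one is, computed alike, in which one step leads at all, it is that step in 42 of every 100; what the step to free energy gives, zero-point energy takes back in part. From enthalpy to free energy (harmonic, 1 atm) the second reaction's barrier shifts by +11.0 and the first reaction's by +8.8 kcal/mol; 2.2 kcal/mol lies between the two steps, and the higher one is the second reaction's. The first reaction's step from enthalpy to free energy (harmonic, 1 atm), +8.8 kcal/mol, by its parts: +8.4 from translation, +0.9 from rotation, -0.5 kcal/mol from vibrations. Of the second reaction's step of +11.0 kcal/mol from enthalpy to free energy (harmonic, 1 atm), translation gives +10.5, rotation +2.8, the vibrations -2.3 kcal/mol. The gap between the two steps comes from the motion of whole molecules (translation and rotation), 4.0 kcal/mol; 1.8 kcal/mol of it is taken back by the vibrations; the larger of the two differences comes from the motion of whole molecules in 82 of 100 pairs of this kind in which this step leads. In this pair the two zero-point steps stand the other way round; in 67 of 100 pairs of this kind the zero-point step is the lower where a hydrogen is among the atoms whose bonds form or break; this share is counted over all pairs of the kind, and asks only which zero-point step is the lower.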